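Bonds to make and break, by label, in `N/[CH:2]=[CH:1]\C[C:6](=O)[NH2:5]>>N[CH:2]([CH:1]1C[C:6]1=O)[NH2:5]`: make C6-C1 and N5-C2, break C6-N5. A class here gathers steps in which the same bonds change; in this step a carbon-carbon bond forms, a carbon-nitrogen bond forms, a carbon-nitrogen bond breaks and a carbon-carbon double bond becomes a single bond; its fellow members are steps that start from one molecule, from two public data sets, recomputed here. The sorting looks at the changing bonds and at which of them share an atom, at nothing beyond in the molecule; the members hold up to 10 non-hydrogen atoms.

The reactant is one open chain: a primary amide with an amino group at its other end and a carbon-carbon double bond in between. C2 bears that amino group and one hydrogen. C1 bears one hydrogen and the methylene carbon, and across C2-C1 the amino group and the methylene carbon are drawn cis. The methylene carbon links C1 to C6, the amide carbonyl carbon, which bears the carbonyl oxygen and N5, the amide nitrogen with its two hydrogens. N5 changes partner from C6 to C2, and C6 takes up C1 in its place. At the saddle point the reacting atoms C1, C2, N5 and C6 form a ring of four atoms. The product is a cyclopropanone: the new three-membered ring holds C1, the methylene carbon and C6, with C6 as its carbonyl carbon. C1 now bears its two ring bonds, one hydrogen and C2 outside the ring, and C2 bears two amino groups, N5 among them, and one hydrogen.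

Counted from the minimum at the reactant end of the path: electronic energies, gas phase, geometries from B3LYP-D3(BJ)/def2-SVP throughout. 77.0 kcal/mol at M06-2X/def2-TZVP, 76.0 kcal/mol at ωB97M-V/def2-TZVP: this step's barrier moves by -1.0 kcal/mol between the two. Over 182 steps of the class, computed alike, that change has a median of -1.1 kcal/mol; its middle eight tenths run from -2.2 kcal/mol to -0.2 kcal/mol: this step lies inside that span. A next step of this class computed alike: its barrier at M06-2X/def2-TZVP plus the class's median, give or take 1.1 kcal/mol, is what to expect at ωB97M-V/def2-TZVP: it held in eight of ten or more of these steps. With nothing added this step's barrier at M06-2X/def2-TZVP lies 1.0 kcal/mol from the one at ωB97M-V/def2-TZVP; the class's median brings it to 75.9 kcal/mol, which is 0.1 kcal/mol off: within the allowance. This step is one of the 182 steps counted.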